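What happens to the barrier of this ring closure when the methyl group on the diene is swapped for an acetyl group?

Let us start with the drawing. The methyl member is `C[C:8]([CH:1]=[CH2:6])=[CH2:3].c1coc(C[CH:7]=[O:4])c1>>C[C:8]1=[CH:1][CH2:6][O:4][C@H:7](Cc2ccco2)[CH2:3]1`. The acetyl member uses the diene `[CH2:6]=[CH:1][C:8](=[CH2:3])C(C)=O` with the same aldehyde, `[O:4]=[CH:7]Cc1ccco1`. Two bonds form, C3-C7 and C6-O4, and a ring of six atoms closes. In the drawn product C8-C1 rises to a double bond, while C3-C8, C1-C6 and C7-O4 drop to single bonds. The group that varies sits on C8, an atom that gains no new bond. C8 is joined directly to C3, which does gain one, and to C1. The aldehyde carbon C7 carries the furylmethyl arm in both members.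

Now for what one might have guessed from these structures alone. The forecaster reasoned that a carbonyl would need a diene able to push electron density into its carbon, and that the barrier should track that donation. It expected the methyl group to donate weakly and to assist bond formation at C3. An acetyl group on C8 would pull electron density out of the diene and would leave C3 less able to attack C7. The forecaster also argued, mistakenly, that the conjugation of the acetyl group would be partly lost as the ring forms, when in fact the group stays conjugated, now with the new C8-C1 double bond. It thought the aldehyde would offer no compensation from its side. The methyl member should therefore have the lower barrier, by a moderate gap.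

Unless something else is named, an energy here is an electronic energy at ωB97M-V/def2-TZVP on geometries from B3LYP-D3(BJ)/def2-SVP in the gas phase and a barrier is counted from the separated molecules. The blind forecast that the methyl member would have the lower barrier does not hold: the barrier in electronic energy above the separated molecules at ωB97M-V/def2-TZVP//B3LYP-D3(BJ)/def2-SVP in the gas phase for the acetyl member, 19.6 kcal/mol, is lower than that for the methyl member, 22.8 kcal/mol. On the size of the gap, the blind forecast of 4.0 kcal/mol for the gap by which the methyl member would lie below the other, both barriers taken in electronic energy above the separated molecules at ωB97M-V/def2-TZVP//B3LYP-D3(BJ)/def2-SVP in the gas phase, came out 7.2 kcal/mol too large. Going from one member to the other, the barrier in electronic energy above the separated molecules at ωB97M-V/def2-TZVP//B3LYP-D3(BJ)/def2-SVP in the gas phase of the acetyl member lies 3.2 kcal/mol below that of the methyl member.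

Now turn to the two transition states. The charges are IAO charges and the bond orders are of Wiberg's kind, in the IAO basis, at B3LYP-D3(BJ)/def2-SVP. The atom to ask about is C3, the diene end joined to C8, where the charge on C3 at the transition state of the acetyl member, -0.26 e, is more positive than that at the transition state of the methyl member, -0.30 e. Then come the two new bonds and the other reacting atoms: the two members are about the same in the share of its change in bond order that C3-C7 has made, the share of its change in bond order that C6-O4 has made, the charge on C6, the charge on C7 and the charge on O4, all at the transition state. Within the acetyl member, at the transition state of the acetyl member, C6-O4 is less advanced than C3-C7. As for the position along the path, the transition state is central in both members.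

Where the step ends, in the closed ring, the reaction energy in electronic energy between the separate, relaxed molecules of the two sides at ωB97M-V/def2-TZVP//B3LYP-D3(BJ)/def2-SVP in the gas phase for the methyl member, -30.1 kcal/mol, is higher than that for the acetyl member, -33.3 kcal/mol. Read with the method that supplied the geometries, the barrier in electronic energy above the separated molecules at B3LYP-D3(BJ)/def2-SVP in the gas phase for the acetyl member, 13.5 kcal/mol, is lower than that for the methyl member, 17.8 kcal/mol.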